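`c1ccc([CH:1]=[N+:3]=[N-:9])cc1.FC(F)(F)[C:8]#[C:2]C(F)(F)F`

Student: How does this diazo compound add to this alkyne, and what does the energy do along the way?

Tutor: Start with the ring of five atoms, C1, N3, N9, C2 and C8, and keep your eye on it through the reaction as drawn: `c1ccc([CH:1]=[N+:3]=[N-:9])cc1.FC(F)(F)[C:8]#[C:2]C(F)(F)F>>FC(F)(F)[C:8]1=[C:2](C(F)(F)F)[N:9]=[N:3][C@H:1]1c1ccccc1`. As drawn, from left to right, this step is a 1,3-dipolar cycloaddition of a diazo compound to an alkyne.

Let us read the left side slowly. In `[N-:9]=[N+:3]=[CH:1]c1ccccc1` the carbon C1 carries a phenyl group and one hydrogen, and it is joined to N3, which bears the formal plus charge. N3 is joined in turn to the terminal nitrogen N9, which bears the formal minus charge. In `FC(F)(F)[C:8]#[C:2]C(F)(F)F` the carbons C8 and C2 share a triple bond, and each of them carries a trifluoromethyl group.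

Now the right side. In `FC(F)(F)[C:2]1=[C:8](C(F)(F)F)[C@H:1](c2ccccc2)[N:3]=[N:9]1` the five atoms are closed into one ring: C1 is bonded to C8, C8 to C2, C2 to N9, N9 to N3, and N3 back to C1. The formal charges on N3 and N9 are gone from the drawing, and C1 still holds its phenyl group and its hydrogen. Comparing the two sides, you can see that two bonds form, C1-C8 and N9-C2. C1-N3 drops to a single bond. C8-C2 is drawn triple on the left and double on the right, and each of its carbons keeps its trifluoromethyl group.

To follow the path, we need two conventions. Here the level is B3LYP-D3(BJ)/def2-SVP in the gas phase, energies are told in electronic energy and a barrier is measured from the complex of the two partners, save where something else is named. Bond orders are Wiberg bond orders in the IAO basis. The path has a single stage.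

Now go along the path and look at the atom pairs C1 and C8, and N9 and C2. At 25% of the stretch of the path in which the bonds change, the electronic energy at B3LYP-D3(BJ)/def2-SVP in the gas phase is 8.8 kcal/mol above the complex of the two partners, with C1-C8 at 2.46 Å (bond order 0.15), N9-C2 at 2.46 Å (0.13).

Where does the transition state lie? The transition state comes at 37% of the stretch of the path in which the bonds change.

How high does the energy stand there? The saddle point carries a barrier that comes to 9.9 kcal/mol above the complex of the two partners, in electronic energy at B3LYP-D3(BJ)/def2-SVP in the gas phase. Beside it stands a barrier that comes to 10.5 kcal/mol above the complex of the two partners, in electronic energy at ωB97M-V/def2-TZVP//B3LYP-D3(BJ)/def2-SVP in the gas phase.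

How far have the two forming bonds come at that saddle point? Early or late is judged here by the bond orders: on average the two forming bonds have come 23% of their way at the transition state (early under 40%, late over 60%), which makes it early; the place on the way, in per cent of the stretch, is a second measure.

Now look again at C1-C8 and N9-C2. At 76% of the stretch of the path in which the bonds change, the electronic energy at B3LYP-D3(BJ)/def2-SVP in the gas phase is 11.8 kcal/mol below the complex of the two partners, with C1-C8 at 1.74 Å (bond order 0.82), N9-C2 at 1.86 Å (0.73). The point at 76% of that stretch is not the path's end: its energy stands 35.9 kcal/mol above the minimum at the product end of the path. The step as drawn comes with a -47.7 kcal/mol reaction energy between the minima at the two ends of the path, in electronic energy at B3LYP-D3(BJ)/def2-SVP in the gas phase.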